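Let us start at the board with the hydrogen member, drawn with its labels: `C[C:1](=[O:6])/[CH:7]=[CH:5]\[O:2][CH:9]=O>>C/[C:1]([O:6][CH:9]=O)=[CH:7]/[CH:5]=[O:2]`. The other member of the pair is `C[C:1](=[O:6])/[CH:7]=[CH:5]\[O:2][C:9](=O)c1cc(F)cc(F)c1`, the same chain with a 3,5-difluorophenyl group where the hydrogen stood. Reading along the chain, C1 carries a methyl group and the ketone oxygen O6. C1 is joined through C7 to C5, C5 holds O2, and O2 carries the acyl carbon C9. Across the arrow, O6-C9 forms and O2-C9 breaks. Along the chain, C1-C7 rises to a double bond and C5-O2 rises to a double bond, while O6-C1 drops to a single bond and C7-C5 drops to a single bond. The one change we have made sits on C9 itself, an atom that gains one bond and loses another.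

The forecaster reasoned that the barrier would depend on how readily C9 accepts O6 while releasing O2. It reasoned that a formyl carbon would be the most electrophilic acyl carbon, with hydrogen leaving the approach of O6 open. It expected the aroyl carbon to be conjugated with the ring and to give up part of that conjugation at the transition state. The two meta fluorines should make C9 somewhat more electrophilic, but they should offset the conjugation only in part. The forecaster expected the hydrogen member to have the lower barrier, with the fluorines narrowing that gap and leaving it open.

What follows is electronic energy at ωB97M-V/def2-TZVP on geometries from B3LYP-D3(BJ)/def2-SVP in the gas phase wherever nothing else is named, with each barrier counted from the reactant at its lowest located minimum. The blind forecast that the hydrogen member would have the lower barrier holds: the barrier in electronic energy above the reactant at its lowest located minimum at ωB97M-V/def2-TZVP//B3LYP-D3(BJ)/def2-SVP in the gas phase for the hydrogen member, 15.9 kcal/mol, is lower than that for the 3,5-difluorophenyl member, 19.4 kcal/mol. On the width of the gap, the blind forecast of 3.0 kcal/mol for the gap by which the hydrogen member would lie below the other, both barriers taken in electronic energy above the reactant at its lowest located minimum at ωB97M-V/def2-TZVP//B3LYP-D3(BJ)/def2-SVP in the gas phase, came out 0.5 kcal/mol too small, which counts as a hit. With the 3,5-difluorophenyl group in place of hydrogen on C9, the barrier in electronic energy above the reactant at its lowest located minimum at ωB97M-V/def2-TZVP//B3LYP-D3(BJ)/def2-SVP in the gas phase of the 3,5-difluorophenyl member lies 3.5 kcal/mol above that of the hydrogen member.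

Now we look at each transition state, where both reacting bonds meet at C9. The bond orders are of Wiberg's kind, in the IAO basis and the charges are IAO charges, at B3LYP-D3(BJ)/def2-SVP. Taking O6-C9 and then O2-C9, with the oxygens at their ends, the two members are about the same in the share of its change in bond order that O6-C9 has made, the share of its change in bond order that O2-C9 has made, the charge on O6 and the charge on O2, all at the transition state. We stay a moment with those two bonds: at the transition state of the 3,5-difluorophenyl member, O2-C9 and O6-C9 are about equally far along. What differs sits on the carbon between them: the charge on C9 at the transition state of the 3,5-difluorophenyl member, 0.53 e, is more positive than that at the transition state of the hydrogen member, 0.42 e. Along the path, the transition state is central in both members. Then we ask where the step ends, and the reaction energy in electronic energy between the separate, relaxed molecules of the two sides at ωB97M-V/def2-TZVP//B3LYP-D3(BJ)/def2-SVP in the gas phase for the hydrogen member, 2.7 kcal/mol, and that for the 3,5-difluorophenyl member, 3.3 kcal/mol, are about the same. Last, we take the barriers once more: the barrier in electronic energy above the reactant at its lowest located minimum at B3LYP-D3(BJ)/def2-SVP in the gas phase for the hydrogen member, 14.5 kcal/mol, is lower than that for the 3,5-difluorophenyl member, 18.7 kcal/mol.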